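`COC(=O)C[C@@:3]1([Cl:8])[N:6]=[N:4]1`

Start with what sits at C3 in `COC(=O)C[C@@:3]1([Cl:8])[N:6]=[N:4]1>>COC(=O)C[C:3][Cl:8].[N:6]#[N:4]`: a chlorine, Cl8, and a methylene that links C3 to the carbonyl carbon of a methyl ester. The step drawn here, read from left to right, is a loss of dinitrogen from a diazirine to a carbene. The reactant `COC(=O)C[C:3]1([Cl:8])[N:6]=[N:4]1` holds its two nitrogens in a three-membered ring of C3, N4 and N6, with a double bond between N4 and N6 and a single bond from each nitrogen to C3. C3 has four bonds there and carries no hydrogen. In the same step C3-N6 and C3-N4 break. N6 and N4 leave as dinitrogen, `[N:6]#[N:4]`, where N6-N4 is drawn as a triple bond. The other product, `COC(=O)C[C:3][Cl:8]`, is the carbene: C3 there has two bonds, one to Cl8 and one to the methylene, and the ester group stands one carbon away from it. The level is B3LYP-D3(BJ)/def2-SVP throughout, and the kind of energy is electronic; a solvent model enters by single points alone, on the geometries optimised in the gas phase; every barrier is taken from the reactant at its lowest located minimum. For this step the calculation gives a barrier of 35.2 kcal/mol in a conductor-like polarizable continuum model of acetonitrile and of 36.1 kcal/mol in the SMD (solvation model based on density) continuum model of acetonitrile; that makes a shift of +0.9 kcal/mol. Across the 105 steps counted in this class, the shift of the barrier has +0.6 kcal/mol as its median and +0.1 kcal/mol to +1.0 kcal/mol as the span of eight in ten; this step belongs to those counted and lies within that span. When a further step of the class is taken up, the class's rule gives that step's barrier in the SMD model of acetonitrile as the one in the conductor-like model of acetonitrile plus 0.6 kcal/mol; the margin on that is 0.5 kcal/mol, the farthest that the span runs from its median; what the margin covers is the shift's spread among the counted steps, not a model's error; the margin of this class is larger than half of its median shift (0.5 kcal/mol against 0.6 kcal/mol): in eight of ten counted steps the barrier shifts the same way, by +0.1 kcal/mol at one end and +1.0 kcal/mol at the other. On the present step 35.2 kcal/mol plus 0.6 kcal/mol comes out at 35.8 kcal/mol, while the SMD model of acetonitrile gives 36.1 kcal/mol, so that 0.3 kcal/mol lies between the two, inside the margin; without the 0.6 kcal/mol of the rule the gap is 0.9 kcal/mol.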